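How high is the barrier of the step `Cc1ccccc1[C:7]1=[CH:8][C:5](=[O:2])[C:4](=[O:10])[O:9]1>>Cc1ccccc1[C:7]([CH:8]=[C:5]=[O:2])=[O:9].[C-:4]#[O+:10]`, and what does its transition state look like?

The forecaster could see the structures and the bonds that change, and it could see no number of the calculation. As drawn, from left to right, this step is a loss of carbon monoxide from a furan-2,3-dione to an alpha-oxoketene.

The reactant holds a five-membered ring with two adjacent carbonyl groups. The ring runs through O9, C4, C5, C8 and C7, with a double bond between C7 and C8. C4 carries O10 and C5 carries O2. A methyl-bearing aryl group stands on C7 and stays there. C4 has one ring bond to O9 and one to C5, so both must break for carbon monoxide to leave with O10. C4-O10 rises to a triple bond, and in the fragment left behind, O9-C7 rises to a double bond, C5-C8 rises to a double bond, and C8-C7 drops to a single bond. That fragment ends as a chain with a ketone at C7 and a ketene at C5.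

The forecaster reasoned that C4-C5 between two carbonyl carbons would be weak and electron-poor. The forecaster thought that the ester-type bond O9-C4 should resist stretching through some double-bond character. It expected C4-C5 to stretch further than O9-C4 at the transition state. The forecaster assumed that the cost of breaking two bonds would be partly offset by the formation of a very stable diatomic. The forecaster judged that the transition state would be central because both bonds should show partial progress. The forecaster concluded with a figure for the barrier and a length for each of the two breaking bonds.

Now the energies. Unless something else is named, an energy here is an enthalpy at ωB97M-V/def2-TZVP on geometries from B3LYP-D3(BJ)/def2-SVP in the gas phase and a barrier is counted from the minimum at the reactant end of the path. The step has a reaction energy that comes to 9.7 kcal/mol in enthalpy between the minima at the two ends of the path at ωB97M-V/def2-TZVP//B3LYP-D3(BJ)/def2-SVP in the gas phase. The climb to the saddle point comes out as a barrier of 25.2 kcal/mol in enthalpy above the minimum at the reactant end of the path at ωB97M-V/def2-TZVP//B3LYP-D3(BJ)/def2-SVP in the gas phase. The blind forecast of 30.0 kcal/mol for the barrier in enthalpy above the minimum at the reactant end of the path at ωB97M-V/def2-TZVP//B3LYP-D3(BJ)/def2-SVP in the gas phase was 4.8 kcal/mol too high.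

The geometry comes next, and the carbon-oxygen bond opens it. The calculation traces O9-C4 measuring 1.39 Å at the reactant end of the path, then O9-C4 measuring 2.06 Å at the transition state. The forecast of 1.70 Å for O9-C4 was 0.36 Å too short.

The carbon-carbon bond runs from C4-C5 measuring 1.56 Å at the reactant end of the path to C4-C5 measuring 2.08 Å at the transition state. The forecast of 2.10 Å for C4-C5 was 0.02 Å too long, which counts as a hit. The guess that C4-C5 would stretch further than O9-C4 does not hold: O9-C4 has lengthened more from the reactant end of the path.

The motion that carries the molecule over the saddle point has a single imaginary frequency of 267i cm-1. Of the stretching of the two breaking bonds in the imaginary mode, C4-C5 makes up 65%.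

What remains is the look of the transition state, and that needs a measure of bonding. Bond orders are Wiberg bond orders in the IAO basis and charges are IAO charges, at B3LYP-D3(BJ)/def2-SVP. The bond order of C4-C5 at the transition state, 0.36, is larger than that of O9-C4, 0.26. Around the remaining ring atoms the optimised structure has O9-C7 with a bond order of 1.55 at the transition state, C5-C8 with a bond order of 1.45 and C8-C7 with a bond order of 1.20. The departing carbonyl shows C4-O10 with a bond order of 2.38. The charge on the departing carbon can be followed as well: the calculation assigns C4 with a charge of 0.47 e at the reactant end of the path, then C4 with a charge of 0.27 e at the transition state.

As for the sequence, along the path O9-C4 changes before C4-C5. Along the path the bonds change in one stage. The two breaking bonds reach a synchronicity of 0.88 at the transition state. How far has each one come? O9-C4 stands at 75% of its change in bond order at the transition state, and C4-C5 stands at 59% of its change in bond order. The two breaking bonds have made 67% of their change in bond order on average. The blind forecast that the transition state would be central does not hold: the transition state is late.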